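What sits on the reacting atoms, before any number is asked for? In the reactant `CC(=O)c1cccc([C:2]#[N+:9][S-:3])c1`, C2 is bonded to an aryl ring and to N9, and S3 is the terminal atom of the chain, bonded to N9. In the alkyne `Br[C:8]#[CH:4]`, C8 bears the bromine and C4 bears the hydrogen. Every member pairs these same atoms, as the whole reaction shows: `CC(=O)c1cccc([C:2]#[N+:9][S-:3])c1.Br[C:8]#[CH:4]>>CC(=O)c1cccc(-[c:2]2[n:9][s:3][c:8](Br)[cH:4]2)c1`. Two bonds form, C2-C4 and S3-C8. Each product carries a five-membered ring with nitrogen and sulfur side by side, and the aryl ring stays attached to it.

What, then, differs from member to member? Only one group on the aryl ring, and it stands meta to the ring carbon that holds C2. It touches none of the reacting atoms. Three members carry a carbonyl carbon bonded to the ring: the propanoyl member `CCC(=O)c1cccc(C#[N+][S-])c1`, the trifluoroacetyl member `O=C(c1cccc(C#[N+][S-])c1)C(F)(F)F` and the acetyl member `CC(=O)c1cccc(C#[N+][S-])c1`. The ethyl member `CCc1cccc(C#[N+][S-])c1` has a methylene carbon in that place.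

What should so remote a group do to the barrier? The forecaster reasoned that the filled orbital of the nitrile sulfide would meet the empty orbital of the alkyne. The forecaster argued that a group raising that filled orbital would bring the barrier down, and that a group lowering it would push the barrier up. The forecaster judged that ethyl would act as a weak donor, and that a ketone would withdraw. The forecaster thought that the fluorines would make the trifluoroacetyl group a much stronger withdrawing group. The forecaster reasoned that the extra methyl of the propanoyl group would make its carbonyl marginally less withdrawing than that of acetyl. The forecaster expected that the barrier would climb from ethyl through propanoyl and acetyl to trifluoroacetyl.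

Before any heights can be compared, the convention has to be fixed: barriers are counted from the separated molecules; unless something else is named they are given in electronic energy, in the gas phase, at ωB97M-V/def2-TZVP//B3LYP-D3(BJ)/def2-SVP. Turning now to the four heights themselves, the blind forecast that the barriers would rise in the order the ethyl member, the propanoyl member, the acetyl member and the trifluoroacetyl member stays open: the calculation does not settle it: in rising order of the barrier in electronic energy above the separated molecules at ωB97M-V/def2-TZVP//B3LYP-D3(BJ)/def2-SVP in the gas phase: the trifluoroacetyl member, 11.5 kcal/mol, and the ethyl member, 11.9 kcal/mol, and the acetyl member, 12.0 kcal/mol, and the propanoyl member, 12.0 kcal/mol, about the same. Across the series the calculation arrives at a range of 0.5 kcal/mol between the lowest and the highest value of the barrier in electronic energy above the separated molecules at ωB97M-V/def2-TZVP//B3LYP-D3(BJ)/def2-SVP in the gas phase in the series.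

Does the energy released by the whole reaction change from member to member? In rising order of the reaction energy in electronic energy between the separate, relaxed molecules of the two sides at ωB97M-V/def2-TZVP//B3LYP-D3(BJ)/def2-SVP in the gas phase: the trifluoroacetyl member, -93.0 kcal/mol; the acetyl member, -91.7 kcal/mol, and the propanoyl member, -91.6 kcal/mol, about the same; the ethyl member, -90.0 kcal/mol.

What has to be known next is the shape of the saddle point, and that needs a scale as well: bond orders are Wiberg bond orders in the IAO basis, at B3LYP-D3(BJ)/def2-SVP. Where on the path does the saddle point lie? The transition state is early in all four members. What distances go with it? The optimised structures show lengths of 2.33 Å for C2-C4 and 2.79 Å for S3-C8 at the transition state of the trifluoroacetyl member, and lengths of 2.33 Å for C2-C4 and 2.75 Å for S3-C8 at the transition state of the ethyl member. The remaining carbonyl pair adds lengths of 2.33 Å for C2-C4 and 2.78 Å for S3-C8 at the transition state of the propanoyl member, and lengths of 2.33 Å for C2-C4 and 2.78 Å for S3-C8 at the transition state of the acetyl member.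

Distances alone leave one question open: does one forming bond run ahead of the other? At the transition state of the propanoyl member, C2-C4 and S3-C8 are about equally far along. Here C2-C4 has covered 18% of the way to its product bond order at the transition state of the propanoyl member, and S3-C8 has covered 16% of the way to its product bond order. A single number can put this evenness on one scale for each structure, and the calculation arrives at a synchronicity of 0.98 at the transition state of the trifluoroacetyl member and a synchronicity of 0.97 at the transition state of the propanoyl member. The remaining two members come to a synchronicity of 0.97 at the transition state of the acetyl member and a synchronicity of 0.97 at the transition state of the ethyl member.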